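Let us put the reactant end of the path on the board, with every bond still as drawn: `CC(=O)c1cc[n:3]cc1.C[CH2:8][Cl:9]>>CC(=O)c1cc[n+:3]([CH2:8]C)cc1.[Cl-:9]`. On the left stands `CC(=O)c1cc[n:3]cc1`, a six-membered ring that holds the nitrogen N3, with an acetyl group on the ring carbon across from N3. Beside it we write `C[CH2:8][Cl:9]`, in which C8 carries Cl9 and a methyl group. The step drawn here, read from left to right, is a Menshutkin-type alkylation of an azine at nitrogen by an alkyl halide.

Now we read the right-hand side of the arrow. There we find `CC(=O)c1cc[n+:3]([CH2:8]C)cc1`, where N3 bears a formal positive charge and an ethyl group, and the ring still has its six atoms. Next to it stands `[Cl-:9]`, the chloride ion, with Cl9 on its own. So the drawing asks for two changes at C8: the new bond N3-C8 forms, and C8-Cl9 breaks. The acetyl group stands on both sides of the arrow as it is, and so does the methyl group on C8. Those two bonds are the ones we keep on the board from here on, and everything we ask of this step is asked of them and of the atoms N3, C8 and Cl9.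

We need our conventions now: energies are given in electronic energy at B3LYP-D3(BJ)/ma-def2-SVP (with p functions on hydrogen) in a conductor-like polarizable continuum model of acetonitrile, unless something else is named, and a barrier is counted from the complex of the two partners; the geometries were optimised in that medium too. For the bonds, by bond order is meant the Wiberg bond order in the IAO basis. Along the path the bonds change in one stage.

Where on the path does the transition state lie? The transition state comes at 43% of the stretch of the path in which the bonds change. We look at N3-C8 and C8-Cl9 at that same place: at 43% of the stretch of the path in which the bonds change the electronic energy at B3LYP-D3(BJ)/ma-def2-SVP (with p functions on hydrogen) in a conductor-like polarizable continuum model of acetonitrile is 15.6 kcal/mol above the complex of the two partners, with N3-C8 at 2.22 Å (bond order 0.30), C8-Cl9 at 2.37 Å (0.45). How far have the bond changes come at the transition state? Judged by how far the bond changes have come at the transition state, 42% on average (under 40% early, over 60% late), the transition state is central; the per cent of the stretch says where it lies on the way, which is another measure. And how high is the climb to the transition state? The calculation gives a barrier of 15.6 kcal/mol in electronic energy above the complex of the two partners at B3LYP-D3(BJ)/ma-def2-SVP (with p functions on hydrogen) in a conductor-like polarizable continuum model of acetonitrile, beside a barrier of 22.7 kcal/mol in electronic energy above the complex of the two partners at ωB97M-V/def2-TZVP//B3LYP-D3(BJ)/ma-def2-SVP (with p functions on hydrogen) in a conductor-like polarizable continuum model of acetonitrile.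

Then we turn once more to N3-C8 and C8-Cl9: at 99% of the stretch of the path in which the bonds change the electronic energy at B3LYP-D3(BJ)/ma-def2-SVP (with p functions on hydrogen) in a conductor-like polarizable continuum model of acetonitrile is 6.9 kcal/mol below the complex of the two partners, with N3-C8 at 1.62 Å (bond order 0.85), C8-Cl9 at 2.93 Å (0.03). The point at 99% of that stretch is not the path's end: its energy stands 15.8 kcal/mol above the minimum at the product end of the path. The calculation finds a reaction energy in electronic energy between the minima at the two ends of the path at B3LYP-D3(BJ)/ma-def2-SVP (with p functions on hydrogen) in a conductor-like polarizable continuum model of acetonitrile that comes to -22.7 kcal/mol.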